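The bonds first, on bis(phenylthiomethyl) ketone and its iridium hydride partner: `c1ccc(SC[C:2](CSc2ccccc2)=[O:1])cc1.[IrH+:4]<-1<-2<-3<-45(<-[NH2:6]CC[N:5]5S(=O)(C)=O)<-[c]5([c-]4([c]1(C)[c]2(C)[c]53C)C)C>>c1ccc(SC[CH:2](CSc2ccccc2)[OH:1])cc1.[Ir+:4]<-1<-2<-3<-45(<-[c]6(C)[c]1(C)[c]4(C)[c-]3([c]26C)C)[NH:6]CC[N:5]5S(C)(=O)=O`. In the drawing C2-H4 and O1-H6 form, and Ir4-H4 and N6-H6 break. What happens here is the reduction of a carbonyl group by an iridium hydride and the amine bound beside it. Reading the labels, C2 carries O1 as the ketone, H4 sits on Ir4 as the hydride, and H6 sits on N6, which holds a second hydrogen as well. The origin of both energies and geometries is the neural network potential OrbMol v2. On the metal side, an ethane bridge joins N5 to N6, closing a chelate ring on Ir4, and N5 carries the methanesulfonyl group. The ligands on Ir4 at the start include pentamethylcyclopentadienyl and a mesylated ethylenediamine. On the ketone, each arm runs from C2 through a methylene group and a sulfur atom to a phenyl ring. The whole is neutral, as the charges drawn on the metal and on its ring cancel. At the start and at the end the two drawn molecules make up one complex.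

The drawing leaves some questions open. Does the hydride reach C2 ahead of the proton reaching O1? How far along is O1-C2 at the transition state? Do the chelate nitrogens pull in on Ir4 as the hydrogens leave? And what does the passage cost?

Take the departing atoms. Ir4-H4 passes from 1.59 Å at the start to 1.94 Å in the transition state. N6-H6 is 1.02 Å at the start and 1.09 Å at the saddle. The hydride still bridges metal and carbon at the transition state, nearer to carbon, while the proton is on the move. C2-H4 is 1.27 Å in the transition state and 1.10 Å at the end. O1-H6 is 0.98 Å at the end. The saddle-point length of O1-H6 is left out, as the method fixes it less well. The ketone has become a secondary alcohol, with both phenylthio arms intact. O1-C2 is 1.30 Å in the transition structure, against 1.21 Å at the start and 1.41 Å at the end. The angle Ir4-H4-C2 measures 141° in the transition structure. The angle N6-H6-O1 is 159° at the transition state. Ir4-N6 measures 2.12 Å at the transition state, against 2.15 Å at the start and 1.99 Å at the end. Ir4-N5 is 2.15 Å at the start, 2.10 Å at the transition state and 2.01 Å at the end. In the end complex, N6 holds a single hydrogen, as an amido nitrogen on Ir4.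

OrbMol v2 imitates ωB97M-V/def2-TZVPD, and a small network taught at this level on similar steps corrected the electronic energies. Now for the energies. Barriers are counted from the first minimum, in gas-phase electronic energy. Passing the saddle point costs a barrier that comes to 18.2 kcal/mol. The barrier counts from one arrangement and conformer of the partners, and a lower one may exist. The step ends 1.3 kcal/mol above its start. The end complex faces a return barrier of 16.9 kcal/mol. The electronic energies hold no zero-point energy.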